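`Clc1ccc(/[CH:8]=[S+:2]/[O-:4])cc1.N#CC[C:5]#[CH:3]`

I start with the ring of five reacting atoms: C8, S2, O4, C5 and C3. The step as drawn is `Clc1ccc(/[CH:8]=[S+:2]/[O-:4])cc1.N#CC[C:5]#[CH:3]>>N#CC[C:5]1=[CH:3][C@H:8](c2ccc(Cl)cc2)[S:2][O:4]1`. The step drawn here, read from left to right, is a 1,3-dipolar cycloaddition of a sulfine (a thiocarbonyl oxide) to an alkyne.

I take the left side apart. In `[O-:4]/[S+:2]=[CH:8]/c1ccc(Cl)cc1`, C8 carries the chlorophenyl ring and one hydrogen. C8 is double-bonded to S2. S2 stands between C8 and O4. S2 holds the positive formal charge and O4 holds the negative one. Now the alkyne. In `[CH:3]#[C:5]CC#N`, C3 is the terminal carbon of the triple bond and carries one hydrogen. C5 is the inner carbon, and it bears the cyanomethyl group.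

Now the right side. In `N#CC[C:5]1=[CH:3][C@H:8](c2ccc(Cl)cc2)[S:2][O:4]1`, C8 is joined to C3 and O4 is joined to C5, so a ring closes. I walk round it: C8, S2, O4, C5, C3, and back to C8. It has five members. That makes two new bonds, C8-C3 and O4-C5. C8-S2 drops to a single bond. C3-C5 drops to a double bond. O4-S2 is drawn single on both sides. The formal charges are gone from the drawing. C8 still bears the chlorophenyl ring, C3 its hydrogen, C5 the cyanomethyl group.

Now I want energies, so I fix the terms. Unless something else is named, an energy here is an electronic energy at B3LYP-D3(BJ)/def2-SVP in the gas phase, and a barrier is counted from the complex of the two partners. The bond orders are of Wiberg's kind, in the IAO basis.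

Where do C8 and C3 stand, and O4 and C5? At 3% of the stretch of the path in which the bonds change the electronic energy at B3LYP-D3(BJ)/def2-SVP in the gas phase is 7.8 kcal/mol above the complex of the two partners, with C8-C3 at 2.58 Å (bond order 0.07), O4-C5 at 2.52 Å (0.06).

How high is the top of the climb? The calculation gives a barrier in electronic energy above the complex of the two partners at B3LYP-D3(BJ)/def2-SVP in the gas phase that comes to 15.2 kcal/mol. Beside it stands a barrier in electronic energy above the complex of the two partners at ωB97M-V/def2-TZVP//B3LYP-D3(BJ)/def2-SVP in the gas phase that comes to 22.0 kcal/mol.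

Where does the transition state lie? The transition state lies at 37% of the stretch of the path in which the bonds change. Judged by how far the bond changes have come, the transition state is early.

Do C8-C3 and O4-C5 change together or one after the other? Along the path the bonds change in one stage. C8-C3 reaches half of its change at 47% of the stretch of the path in which the bonds change. O4-C5 reaches half of its change at 56% of that stretch.

I look at C8-C3 and O4-C5 once again. At 100% of the stretch of the path in which the bonds change the electronic energy at B3LYP-D3(BJ)/def2-SVP in the gas phase is 40.0 kcal/mol below the complex of the two partners, with C8-C3 at 1.58 Å (bond order 0.97), O4-C5 at 1.41 Å (1.00). The point at 100% of that stretch is not the path's end: its energy stands 17.5 kcal/mol above the minimum at the product end of the path. The path has a -57.5 kcal/mol reaction energy in electronic energy between the minima at the two ends of the path at B3LYP-D3(BJ)/def2-SVP in the gas phase. A basis as small as def2-SVP describes oxidised sulfur poorly. This step's reaction energy is better taken from ωB97M-V/def2-TZVP, which on the same geometries gives -50.4 kcal/mol.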